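At the reactant end of the path there are two molecules, drawn apart, each as it comes from the bottle. The whole change as drawn is `C1CC[CH:1]=[N+:8]([O-:5])C1.c1coc([C:7]#[CH:4])c1>>c1coc([C:7]2=[CH:4][O:5][N:8]3CCCC[C@H:1]32)c1`.

The left-hand molecule, `C1CC[CH:1]=[N+:8]([O-:5])C1`, is a ring of six atoms, five carbons and one nitrogen. C1 carries one hydrogen and is doubly bonded to N8, and N8, formally positive, holds O5, formally negative. Its partner, `c1coc([C:7]#[CH:4])c1`, is a furan ring with a carbon-carbon triple bond on it: C7 is the carbon joined to the furan ring, and C4 is the open end with its hydrogen.

The step drawn here, read from left to right, is a 1,3-dipolar cycloaddition of a nitrone to an alkyne.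

Reading across the arrow, two bonds form: C1-C7 and O5-C4. C7, with the furan ring still on it, ends up bonded to C1, and O5 ends up bonded to C4. The drawn product, `[CH:4]1=[C:7](c2ccco2)[C@@H:1]2CCCC[N:8]2[O:5]1`, has a new ring of five atoms, made of C1, C7, C4, O5 and N8, fused to the old ring of six along C1-N8. The double bond C1-N8 drops to a single bond, C7-C4 goes from triple on the left to double on the right, and the formal charges on N8 and O5 are gone.

Anyone planning to make this ring wants a few plain answers from the calculation, and two conventions come with them. For the energies, unless the sentence names something else, read every energy as electronic energy at B3LYP-D3(BJ)/def2-SVP in the gas phase and every barrier as measured from the complex of the two partners. For the bonds, by bond order is meant the Wiberg bond order in the IAO basis, by charge the IAO charge.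

Where does the transition state lie? The transition state comes at 44% of the stretch of the path in which the bonds change. The pairs to watch there are C1 with C7 and O5 with C4: the point at 44% of the stretch of the path in which the bonds change has an electronic energy at B3LYP-D3(BJ)/def2-SVP in the gas phase of 13.6 kcal/mol above the complex of the two partners, with 2.35 Å for C1-C7 (bond order 0.27), 1.96 Å for O5-C4 (0.39).

How high is the climb to that point? The path's own figure is a barrier of 13.6 kcal/mol in electronic energy above the complex of the two partners at B3LYP-D3(BJ)/def2-SVP in the gas phase. Beside it stands a barrier of 16.4 kcal/mol in electronic energy above the complex of the two partners at ωB97M-V/def2-TZVP//B3LYP-D3(BJ)/def2-SVP in the gas phase.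

How far have the bond changes come at the transition state? Judged by how far the bond changes have come at the transition state, 31% on average (under 40% early, over 60% late), the transition state is early; the per cent of the stretch says where it lies on the way, which is another measure. The path runs in one stage.

Past the barrier, C1-C7 and O5-C4 are again the bonds to look at. The point at 97% of the stretch of the path in which the bonds change has an electronic energy at B3LYP-D3(BJ)/def2-SVP in the gas phase of 27.5 kcal/mol below the complex of the two partners, with 1.68 Å for C1-C7 (bond order 0.91), 1.39 Å for O5-C4 (1.04). The point at 97% of that stretch is not the path's end: its energy stands 14.7 kcal/mol above the minimum at the product end of the path. The step has a -42.2 kcal/mol reaction energy in electronic energy between the minima at the two ends of the path at B3LYP-D3(BJ)/def2-SVP in the gas phase.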